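Bonds to make and break in `C[Si](C)(C)O/[C:6]([CH:4]=[CH2:3])=[CH:5]/[CH:8]=[CH:2]\[CH3:9]>>C[Si](C)(C)O[C:6](=[CH:4]/[CH3:3])/[CH:5]=[CH:8]\[CH:2]=[CH2:9]`: H9-C3 forms and H9-C9 breaks. The step drawn here, read from left to right, is a [1,7]-sigmatropic hydrogen shift.

The carbons of the chain run C3, C4, C6, C5, C8, C2, C9. That makes seven carbons in an open chain, with no ring anywhere in the reactant. Its three double bonds alternate with single bonds: C4-C3, C5-C6 and C2-C8. The two reacting ends are C3 and C9. C3 is a terminal methylene carbon bonded to C4. C9 is a methyl carbon bonded to C2, and it carries H9 plus two other hydrogens. C4, C5, C8 and C2 each carry one hydrogen. C6 is the one chain carbon with no hydrogen: it bears the trimethylsilyloxy group through oxygen, and the silicon carries three methyl groups. Stereo as drawn in the reactant: C4 and C8 are cis across the C5-C6 double bond, and C5 and C9 are cis across the C2-C8 double bond.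

H9 leaves C9 and ends up on C3, at the opposite end of the chain. The bonding in between shifts by one position all along the chain. C4-C3, C5-C6 and C2-C8 each drop to a single bond. C9-C2, C8-C5 and C6-C4 each rise to a double bond. One bond forms and one breaks, and the other six bonds on the list are these order changes along the carbon chain.

New in the product: C3 is now a methyl carbon, C9 is a terminal methylene carbon, and the oxygen-bearing C6 is double-bonded to C4, with C3 and C5 cis across that bond and C6 and C2 cis across C8-C5.

The geometries come from B3LYP-D3(BJ)/def2-SVP; the barriers, electronic energies in the gas phase, count from the reactant at its lowest located minimum. Between B3LYP-D3(BJ)/def2-SVP and B3LYP-D3(BJ)/def2-TZVP this step's barrier moves by +2.0 kcal/mol: from 24.7 kcal/mol to 26.7 kcal/mol. Over 151 steps of the class, computed alike, that change has a median of +2.1 kcal/mol; its middle eight tenths run from +1.8 kcal/mol to +2.7 kcal/mol: this step lies inside that span. In eight of ten or more of these steps the class's median, added to the barrier at B3LYP-D3(BJ)/def2-SVP, gave the barrier at B3LYP-D3(BJ)/def2-TZVP to within 0.6 kcal/mol: on a next step of the class computed alike allow for that much. Tried on this step: 26.8 kcal/mol expected, 26.7 kcal/mol found at B3LYP-D3(BJ)/def2-TZVP: off by 0.1 kcal/mol, inside the allowance.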